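`C=C[C:5]#[N+:4][O-:8].CO[C:2]1=[CH:1]CCC1=O`

Two bonds have to form here: C5-C1 and O8-C2. Nothing breaks as drawn. C5-N4 drops to a double bond, and C1-C2 drops to a single bond.

The whole reaction with its labels: `C=C[C:5]#[N+:4][O-:8].CO[C:2]1=[CH:1]CCC1=O>>C=C[C:5]1=[N:4][O:8][C@@:2]2(OC)C(=O)CC[C@@H:1]12`.

Partner one is the nitrile oxide `C=CC#[N+][O-]`, labelled `C=C[C:5]#[N+:4][O-:8]`. Reading along the chain: a vinyl group on C5, C5 triple-bonded to N4, and O8 on N4. N4 carries the formal plus charge and O8 the formal minus charge. C5 has no hydrogen; its only neighbours are the vinyl carbon and N4.

Partner two is the cyclopentenone `COC1=CCCC1=O`, labelled `CO[C:2]1=[CH:1]CCC1=O`. Its ring has five carbons: C1, C2, the ketone carbon and two methylene groups. C1 and C2 are the two carbons of the double bond. C2 stands next to the ketone carbon and carries the methoxy group. C1 carries one hydrogen and is joined to a ring methylene.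

The product is `C=CC1=NO[C@@]2(OC)C(=O)CC[C@@H]12`, labelled `C=C[C:5]1=[N:4][O:8][C@@:2]2(OC)C(=O)CC[C@@H:1]12`. The atoms C5, N4, O8, C2 and C1 now make up a new five-membered ring. It shares C1 and C2 with the old carbocycle, giving two fused five-membered rings. The formal charges are gone. The vinyl group stays on C5, outside the new ring. C2 has four non-hydrogen neighbours: O8, the methoxy oxygen, the ketone carbon and C1. The methoxy group and the ketone therefore both end up on or beside this ring-fusion carbon. C1 is the other ring-fusion carbon: it keeps its hydrogen and its ring methylene, and it is bonded to C5 and C2. The two methylene groups still link C1 to the ketone carbon. Both C1 and C2 are drawn as stereocentres.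

For this reaction's class there is a card, counted over 31 reactions that we computed ourselves; as drawn, each is a 1,3-dipolar cycloaddition of a nitrile oxide to an alkene, and each has a path that joins its two ends; all of them pair a nitrile oxide with a cyclic enone, come from parent structures in which the group on the nitrile oxide's carbon and the group on the double-bond carbon beside the carbonyl carbon of the cyclopentenone are varied, and have 13 to 17 non-hydrogen atoms in all. Energies are electronic energies at ωB97M-V/def2-TZVP//B3LYP-D3(BJ)/def2-SVP in the gas phase; a barrier counts from the separated molecules. The card's median barrier is 11.9 kcal/mol, and eight of ten of its barriers lie between 7.8 kcal/mol and 14.8 kcal/mol. With each member left out in turn, the median of the others misses its barrier by 2.2 kcal/mol on the mean and comes within two kcal/mol for 58% of them. The card's estimate for this reaction, made without it, comes to 11.9 kcal/mol. Its calculated barrier is 11.5 kcal/mol. This barrier lies inside the span in which eight of ten of the card's barriers lie. The estimate came out 0.4 kcal/mol too high, a miss smaller than the card's mean error of 2.2 kcal/mol. At the saddle point, C5-C1 measures 2.10 Å to 2.29 Å in eight of ten of the card's reactions, 2.20 Å by the card's estimate and 2.20 Å in the calculation; O8-C2 measures 2.11 Å to 2.58 Å in eight of ten of the card's reactions, 2.36 Å by the card's estimate and 2.58 Å in the calculation. Judged by how far the bond changes have come, the transition state is early.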